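`CCC[N:1]([C:3](C)=[O:6])[Si:7](C)(C)C`

Three groups sit on nitrogen N1 in the reactant `CCC[N:1]([C:3](C)=[O:6])[Si:7](C)(C)C`: a propyl chain, the carbonyl carbon C3 and the silicon atom Si7. That silicon carries three methyl groups, and C3 bears a methyl group of its own as well as a double bond to O6. N1 and O6 are therefore both attached to the same carbon, and in this structure Si7 is joined to N1 alone. The whole change is drawn as `CCC[N:1]([C:3](C)=[O:6])[Si:7](C)(C)C>>CCC/[N:1]=[C:3](\C)[O:6][Si:7](C)(C)C`. The step drawn here, read from left to right, is a 1,3-shift of a silyl group from nitrogen to oxygen.

In the structure on the right, the silicon sits on O6, while N1 carries the propyl chain and a double bond to C3. Si7-O6 forms and Si7-N1 breaks. N1-C3 rises to a double bond, and C3-O6 drops to a single bond. One bond thus forms, one breaks, and the two others change order. The propyl chain and the methyl groups stand as they did, with no bond to them among those that change.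

The drawing leaves several matters open, and they are worth separating: how high the barrier stands, where on the path the transition state lies, whether the two bonds at silicon change in sequence, and how many stages the path has.

A forecaster working from the structures alone would begin with silicon. The forecaster pictured silicon bound to nitrogen and oxygen at once at the saddle point. The forecaster reasoned that a large and polarizable silicon would readily accept a fifth partner. The lone pair on O6 should then engage silicon before the bond to N1 gives way. Si7-O6 would thus change before Si7-N1. The forecaster expected one stage on the path, with one transition state and no intermediate. The forecaster judged the reactant to be the more stable form, since amide conjugation should be worth more than the imidate arrangement. The reaction should therefore be uphill. The transition state should then resemble the structure on the right and lie late on the path. The forecaster reasoned that the cyclic geometry would cost energy and that pentacoordinate silicon would keep the barrier accessible.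

Two conventions govern what comes next. Throughout, barriers are counted from the minimum at the reactant end of the path; unless something else is named they are given in electronic energy, in the gas phase, at B3LYP-D3(BJ)/def2-SVP. By bond order is meant the Wiberg bond order in the IAO basis, by charge the IAO charge.

The discussion can now follow the path from its reactant end. Two contacts carry the account, the one from Si7 to O6 and the one from Si7 to N1, each with its bond order beside its length. The opening point to inspect lies on the climb. At 24% of the stretch of the path in which the bonds change the electronic energy at B3LYP-D3(BJ)/def2-SVP in the gas phase is 15.1 kcal/mol above the minimum at the reactant end of the path, with Si7-O6 at 2.22 Å (bond order 0.23), Si7-N1 at 1.92 Å (0.62).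

Where does the transition state lie? The transition state comes at 44% of the stretch of the path in which the bonds change. The calculation finds a barrier in electronic energy above the minimum at the reactant end of the path at B3LYP-D3(BJ)/def2-SVP in the gas phase that comes to 18.0 kcal/mol. Beside it stands a barrier in electronic energy above the minimum at the reactant end of the path at ωB97M-V/def2-TZVP//B3LYP-D3(BJ)/def2-SVP in the gas phase that comes to 15.8 kcal/mol. Concerning the height of that climb, the blind forecast of 24.0 kcal/mol for the barrier in electronic energy above the minimum at the reactant end of the path at B3LYP-D3(BJ)/def2-SVP in the gas phase was 6.0 kcal/mol too high. For the place of the saddle point on the path, the blind forecast that the transition state would be late does not hold: judged by how far the bond changes have come, the transition state is central.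

The sequence of the two bonds at silicon calls for care, and a claim here should go no further than the evidence. Do they change in one motion or one after the other? The measure to consult is a position along the stretch for each of the two bonds. Si7-O6 is half changed at 39% of the stretch of the path in which the bonds change, and Si7-N1 is half changed at 49% of that stretch. The blind forecast that Si7-O6 would change before Si7-N1 along the path has the numbers leaning in its favor: they put Si7-O6 ahead, though not by enough on every measure for a firm call.

How many stages does the path have? The forecast that the path would run in one stage does not hold: the path runs in two stages through a single transition state, with no minimum between them.

Beyond the saddle point, the same two contacts are the ones to read. At 76% of the stretch of the path in which the bonds change the electronic energy at B3LYP-D3(BJ)/def2-SVP in the gas phase is 13.1 kcal/mol above the minimum at the reactant end of the path, with Si7-O6 at 1.79 Å (bond order 0.63), Si7-N1 at 2.39 Å (0.18). The point at 76% of that stretch is not the path's end: its energy stands 8.4 kcal/mol above the minimum at the product end of the path. The calculation gives a 4.7 kcal/mol reaction energy in electronic energy between the minima at the two ends of the path at B3LYP-D3(BJ)/def2-SVP in the gas phase.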